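What happens to these two molecules in this step, and how do I read it from the drawing?

Here is the step as drawn: `C[N+:4](=[CH2:5])[CH2-:1].c1csc([C:9]#[CH:8])c1>>C[N:4]1[CH2:5][CH:8]=[C:9](c2cccs2)[CH2:1]1`. As drawn, from left to right, this step is a 1,3-dipolar cycloaddition of an azomethine ylide to an alkyne.

Start with what sits at the reacting atoms. In the ylide `[CH2:5]=[N+:4]([CH2-:1])C`, N4 carries a methyl group and a positive formal charge. C5 and C1 are methylene ends with two hydrogens each; C5 is double-bonded to N4, and C1 bears a negative formal charge. In the alkyne `[CH:8]#[C:9]c1cccs1`, C8 is the terminal carbon and holds one hydrogen, while C9 carries a thiophene ring, attached at the ring carbon beside sulfur.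

The product `C[N:4]1[CH2:5][CH:8]=[C:9](c2cccs2)[CH2:1]1` is one neutral molecule with a ring of five atoms, one nitrogen and four carbons. Two bonds are new on the product side: C5-C8 forms between a methylene end and the terminal alkyne carbon, and C1-C9 forms between the other methylene end and the carbon that bears the thiophene ring. No bond breaks outright. C5-N4 drops to a single bond, and C8-C9, a triple bond on the left, drops to a double bond. The formal charges on N4 and C1 are gone from the product.

Both reaction energies are differences between the separate, relaxed molecules of the two sides, product side less reactant side; the level is B3LYP-D3(BJ)/def2-SVP in the gas phase, for geometries and harmonic frequencies too; throughout this class two molecules become one; 298.15 K, every species an ideal gas at 1 atm. In electronic energy the reaction energy is -87.2 kcal/mol, in free energy -68.4 kcal/mol: this step's correction comes to +18.8 kcal/mol. +14.8 kcal/mol is the entropy term by itself: two freely moving molecules have become one, which trades translation and rotation for vibration; beside the entropy term stands +4.0 kcal/mol of zero-point energy and thermal enthalpy. Whatever the class, over 22,021 computed steps in which two molecules become one, the largest with 28 non-hydrogen atoms, around a median of +18.1 kcal/mol, four in five of the corrections lie from +16.1 kcal/mol to +19.7 kcal/mol; for a similar step of a class not counted here: add 18.1 kcal/mol to its electronic reaction energy; margin 2.0 kcal/mol. The margin is too narrow for some kinds of joining, though, whose correction is only about 15 kcal/mol. +17.9 kcal/mol is the median correction of 482 counted steps of this one class; four in five of them lie from +16.3 kcal/mol to +19.5 kcal/mol; this step lies inside that range. The reaction energy in free energy of a further step of this class is estimated by its electronic reaction energy plus 17.9 kcal/mol, the margin being 1.6 kcal/mol, that range's farthest reach from its median; such a margin covers the correction alone and says nothing of how accurate either reaction energy is. For this step the coarser estimate is -69.1 kcal/mol, the computed value -68.4 kcal/mol: 0.7 kcal/mol away, inside the coarser rule's margin of 2.0 kcal/mol. Worked with the class's median, -87.2 kcal/mol plus 17.9 kcal/mol comes to -69.3 kcal/mol, 0.9 kcal/mol from the computed -68.4 kcal/mol, inside the class's margin of 1.6 kcal/mol; here the coarser rule comes nearer.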